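In `[BH3-:1][NH3+:3].C1C[C:7](=[O:2])C1>>[BH2:1][NH2:3].C1C[CH:7]([OH:2])C1` two bonds have to be made, H3-O2 and H1-C7, and two have to be broken, H3-N3 and B1-H1. The step drawn here, read from left to right, is a transfer of two hydrogens from an amine borane to a carbonyl group.

The amine borane `[BH3-:1][NH3+:3]` consists of a boron atom, B1, bound to a nitrogen atom, N3. B1 carries three hydrogens, H1 among them, and N3 carries three hydrogens, H3 among them. As drawn, B1 bears a negative formal charge and N3 a positive one. Hydrogen is the sole substituent on either atom, and the molecule contains no carbon.

The other reactant, `[O:2]=[C:7]1CCC1`, is cyclobutanone, a four-membered carbocycle with one carbonyl group in it. The carbonyl carbon C7 is a member of that ring, and its two carbon neighbours are ring methylene groups. C7 bears no hydrogen in this reactant. O2 is bound to C7 alone and carries no hydrogen either.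

Each of the two transferred hydrogens changes its heavy-atom neighbour. H3 leaves N3 for O2, so the new hydroxyl group arises at O2. H1 leaves B1 for C7, so C7 gains a hydrogen of its own. C7-O2 drops to a single bond. The product `[OH:2][CH:7]1CCC1` is cyclobutanol, in which C7 bears the former H1, the hydroxyl oxygen O2 and the same two ring methylene groups. As drawn, the carbon skeleton of the ring stays as it was.

The second product, `[BH2:1][NH2:3]`, keeps the link between B1 and N3. It has two hydrogens on B1 and two on N3, and it is drawn free of formal charges. B1-N3 is drawn as a single bond on both sides of the arrow.

The surroundings of the reacting atoms can thus be read from the drawing. At the boron-nitrogen end stand the four hydrogens that stay, two on B1 and two on N3. At the carbonyl end stand the two ring methylene groups on C7.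

How far a bond has come means the share that it has made of its change in Wiberg bond order between the path's two ends; energies are electronic, at B3LYP-D3(BJ)/def2-SVP, in the gas phase, counted from the complex of the two partners. The step has a barrier of 14.6 kcal/mol and a reaction energy of -12.2 kcal/mol. The saddle point in numbers: H3-O2 1.35 Å (bond order 0.30), H1-C7 1.40 Å (bond order 0.40), H3-N3 1.15 Å (bond order 0.59) and B1-H1 1.35 Å (bond order 0.54). 36%: so far, on the mean, the four forming and breaking bonds have come at the saddle point; over 97 steps of the class, computed alike, the median is 38%, and the middle eight tenths run from 35% to 41%: this step lies at the lower edge of that span, within a point of its end. Halved at the median of their reaction energies, -15.3 kcal/mol, these steps show a median of 38% at the saddle points of the more downhill half and of 39% in the other half: within a point of each other: in this class the two halves do not part; this step is of the less downhill half. Three classes computed alike, in the order of their median reaction energies, each with that median and with the median of how far the bonds have come at its saddle points: 158 steps of the kind a 1,3-dipolar cycloaddition of an azimine to an alkyne: -51.5 kcal/mol, 30%; this step's own class, 97 steps: -15.3 kcal/mol, 38%; 58 steps of the kind a 1,5-electrocyclisation of a vinyldiazo compound to a 3H-pyrazole: -2.4 kcal/mol, 41%. Within 3 points of the median of this step's class: there lie eight of ten or more of its steps, and so much a next step of the class has to allow for. At the more reliable ωB97M-V/def2-TZVP the median reaction energy for the 1,5-electrocyclisation of a vinyldiazo compound to a 3H-pyrazole would be about -9 kcal/mol in place of -2.4 kcal/mol.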